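Start with the ring of five atoms in which the bonds change, and find it in the reaction as drawn: `c1csc([C:7]#[N+:6][O-:3])c1.CCOC(=O)[C:8]#[CH:5]>>CCOC(=O)[c:8]1[c:7](-c2cccs2)[n:6][o:3][cH:5]1`. Walk round that ring and you meet O3, N6, C7, C8 and C5, and then you are back at O3.

As drawn, from left to right, this step is a 1,3-dipolar cycloaddition of a nitrile oxide to an alkyne. Partner A is `[O-:3][N+:6]#[C:7]c1cccs1`, which bears O3, N6 and C7, and partner B is `[CH:5]#[C:8]C(=O)OCC`, which bears C5 and C8.

What must happen? Two bonds form, C7-C8 and O3-C5, and these close the ring. Now look at the neighbours. C7 carries the thiophene ring, C8 carries the ester group, and C5 has only its hydrogen. O3 bears a formal negative charge and N6 a formal positive one. The triple bonds C7-N6 and C8-C5 are both drawn as double bonds in the product, while N6-O3 is drawn single on both sides.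

So you have three questions to keep in mind. How far have the new bonds come at the transition state? Which partner gives electrons? What does it cost to bend each partner into shape?

Take the geometry now. The optimised structure has 2.28 Å for C7-C8 and 2.16 Å for O3-C5 at the transition state. Compare these with the finished ring, which has C7-C8 at 1.45 Å at the product end of the path and O3-C5 at 1.33 Å.

Lengths alone give you no scale of progress, so you need bond orders and charges, and the charges are IAO charges and the bond orders are of Wiberg's kind, in the IAO basis, at B3LYP-D3(BJ)/def2-SVP. Which new bond has come further? O3-C5 and C7-C8 are about equally far along at the transition state, with C7-C8 with a bond order of 0.23 at the transition state and O3-C5 with a bond order of 0.26. For the bonds already present in partner A and partner B, you find N6-O3 with a bond order of 1.40, C7-N6 with a bond order of 2.07 and C8-C5 with a bond order of 2.54.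

Where on the path are we? The two forming bonds have made 20% of their change in bond order on average, and this is an early transition state. What about the shape of the whole path? The path runs in one stage.

Now, which way do the electrons go? Partner A has given up 0.05 e of charge at the transition state, and partner B has taken up 0.05 e of charge at the transition state. Among the frontier orbitals, the gap from the HOMO of partner B to the LUMO of partner A at B3LYP-D3(BJ)/def2-SVP, 6.1 eV, is larger than the gap from the HOMO of partner A to the LUMO of partner B at B3LYP-D3(BJ)/def2-SVP, 5.0 eV.

Next come the energies. Unless something else is named, barriers are counted from the complex of the two partners and given in free energy (harmonic, 1 atm), in the gas phase, at ωB97M-V/def2-TZVP//B3LYP-D3(BJ)/def2-SVP.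

What does the bending cost? The electronic distortion energy of partner B at B3LYP-D3(BJ)/def2-SVP in the gas phase, 5.7 kcal/mol, is smaller than that of partner A, 17.3 kcal/mol. Set beside this stands an electronic interaction energy of -18.6 kcal/mol between the two distorted partners at the transition state at B3LYP-D3(BJ)/def2-SVP in the gas phase.

How high is the climb? For this step the calculation gives a 17.1 kcal/mol barrier in free energy (harmonic, 1 atm) above the complex of the two partners at ωB97M-V/def2-TZVP//B3LYP-D3(BJ)/def2-SVP in the gas phase.

And where does the step end? The path closes with a -75.0 kcal/mol reaction energy in free energy (harmonic, 1 atm) between the minima at the two ends of the path at ωB97M-V/def2-TZVP//B3LYP-D3(BJ)/def2-SVP in the gas phase.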